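`C[C:3]1=[CH:5][S:9][C@H:1]1C(=O)C(F)(F)F>>C/[C:3]([CH:5]=[S:9])=[CH:1]\C(=O)C(F)(F)F`

`CC(C)O[C@@H:1]1[C:3](C)=[CH:5][S:9]1>>CC(C)O/[CH:1]=[C:3](\C)[CH:5]=[S:9]`

The two reactions drawn here belong to one class: read from left to right, each is a four-electron ring opening of a 2H-thiete.

One change between the two structures: the group on C1. The trifluoroacetyl member has a trifluoroacetyl group there, attached through its carbonyl carbon, which in turn carries a carbon with three fluorines. The isopropoxy member has an isopropoxy group there, attached through its oxygen. The rest of the two drawings is identical.

Each reactant is a four-membered ring of three carbons and one sulfur. C1 is the saturated ring carbon, with one hydrogen and the varied group, and it is bonded to S9 and C3. C3 bears a methyl group and has a double bond to C5. C5 has one hydrogen and is bonded to S9.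

In both reactions one bond breaks, S9-C1, and no bond forms. C5-C3 drops to a single bond. C3-C1 rises to a double bond. S9-C5 rises to a double bond.

The varied group sits directly on C1, a reacting atom and one end of the breaking bond. Each product is an open chain with a terminal carbon-sulfur double bond at C5, the methyl group on C3, and the varied group on the alkene carbon C1.

The two barriers have the same kind of zero: the reactant at its lowest located minimum; the geometries come from B3LYP-D3(BJ)/def2-SVP for both levels; which barrier is the lower is said only for gaps over 1.0 kcal/mol; all barriers here are electronic energies in the gas phase.

At M06-2X/def2-TZVP the barrier is 31.4 kcal/mol for the trifluoroacetyl member and 14.4 kcal/mol for the isopropoxy member: the two lie 17.0 kcal/mol apart, and the isopropoxy member has the lower barrier.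

The trifluoroacetyl member comes to a barrier of 31.6 kcal/mol at ωB97M-V/def2-TZVP, the isopropoxy member to one of 14.4 kcal/mol: the isopropoxy member has the lower barrier, by 17.2 kcal/mol.

From M06-2X/def2-TZVP to ωB97M-V/def2-TZVP the trifluoroacetyl member's barrier moves by +0.2 kcal/mol and the isopropoxy member's by 0.0 kcal/mol; the isopropoxy member's barrier less the trifluoroacetyl member's makes a gap of -17.0 kcal/mol before the change and of -17.2 kcal/mol after, a move of 0.2 kcal/mol.

Over 114 counted pairs, made of 91 reactions of this class, the same change of level moves a barrier by 0.2 kcal/mol in the median and a pair's gap by 0.1 kcal/mol, sizes without sign; eight of ten gaps move by 0.7 kcal/mol or less; where the gap is called at M06-2X/def2-TZVP, in 71 pairs, the order holds at ωB97M-V/def2-TZVP in 71, turns in none and is too close to call in none; the count takes in this pair too.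

When a further pair of the class is taken up, the gap at M06-2X/def2-TZVP stands for the gap at ωB97M-V/def2-TZVP, give or take 0.7 kcal/mol in eight cases of ten; the barriers themselves move at least twice as far: 0.2 kcal/mol in the median against 0.1 kcal/mol; these numbers are on the change of level alone, not on how true either level is.

With 0.2 kcal/mol, the move of this pair's gap lies within the allowance of 0.7 kcal/mol; the pair's order holds: the isopropoxy member has the lower barrier at M06-2X/def2-TZVP and at ωB97M-V/def2-TZVP.

How often such an estimate holds was counted on some computed cases of the class; for further cases it may hold less often.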